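Which groups sit on the reacting atoms of `C/C(C1OCCO1)=[C:1]1/[CH2:9][C:7](=O)[O:3]1>>CC(C1OCCO1)=[C:1]=[O:3].O=[C:7]=[CH2:9]`?

The step drawn here, read from left to right, is a [2+2] cycloreversion of a 4-alkylidene beta-lactone to two ketenes.

C1 carries no hydrogen. Inside the ring it is bonded to O3 and C9. Outside the ring it has a double bond to a carbon that bears a methyl group and a dioxolane ring, a five-membered ring of two oxygens and three carbons. C9 is a methylene group between C1 and C7. C7 is the lactone carbonyl carbon: it holds a doubly bonded oxygen outside the ring and a single bond to O3.

What stands on each side? The left side is one molecule, with a four-membered ring made of C1, C9, C7 and O3. The right side is two ketenes. In one, C1 is the central carbon, doubly bonded to O3 and to the carbon with the methyl group and the dioxolane ring. In the other, C7 is the central carbon, doubly bonded to its oxygen and to C9, a methylene end.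

Which bonds change? Two bonds break: C9-C1 and C7-O3. No pair of atoms is joined anew. C9-C7 rises to a double bond, and O3-C1 rises to a double bond.

A reaction energy is the difference between the separate, relaxed molecules of the two sides; the energies are electronic, in the gas phase; the two levels differ in how the energy is computed, not in the structures: the geometries are those of B3LYP-D3(BJ)/def2-SVP.

The reaction energy of this step is 29.0 kcal/mol at M06-2X/def2-TZVP, 30.1 kcal/mol at ωB97M-V/def2-TZVP; that is a shift of +1.1 kcal/mol.

In this class, with 55 steps counted, the same change of level shifts the reaction energy by +1.3 kcal/mol in the median, by +0.9 kcal/mol to +2.4 kcal/mol in eight of ten; among those counted, this step lies inside that span.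

Given a further step of the class, add 1.3 kcal/mol to the value at M06-2X/def2-TZVP, and the result estimates that step's reaction energy at ωB97M-V/def2-TZVP, with a margin of 1.1 kcal/mol, that span's farthest reach from its median; the margin tells how well the one level can stand in for the other in this class, not how accurate either is; 1.1 kcal/mol of margin on a median of 1.3 kcal/mol is more than half: what carries to a further step is the direction of the shift more than its size.

This step by the rule: 29.0 kcal/mol plus 1.3 kcal/mol comes to 30.3 kcal/mol; the value computed at ωB97M-V/def2-TZVP is 30.1 kcal/mol; the two values lie 0.2 kcal/mol apart, inside the margin; the rule aside, 1.1 kcal/mol separates the value at M06-2X/def2-TZVP from the value at ωB97M-V/def2-TZVP.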